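The reactant `COC(=O)C1(C(=O)OC)C[CH:6]([Se@@:2](C)=[O:1])[CH2:8]1` is built on a four-membered carbon ring, and one ring carbon carries two ester groups. Se2 sits on C6 and bears a methyl group and O1. C8, the ring neighbour of C6, bears H8 and is joined to the carbon with the two ester groups. The whole step as drawn is `COC(=O)C1(C(=O)OC)C[CH:6]([Se@@:2](C)=[O:1])[CH2:8]1>>COC(=O)C1(C(=O)OC)C[CH:6]=[CH:8]1.C[Se:2][OH:1]`.

As drawn, from left to right, this step is a selenoxide syn elimination.

Which bonds change? H8-O1 forms. H8-C8 and C6-Se2 break. C8-C6 rises to a double bond.

How high should the climb be, and where should it end? The forecaster reasoned that the carbon-selenium bond was long and weak. It reasoned that the polar selenium-oxygen bond made the oxygen a good base toward the hydrogen. The forecaster concluded that these two features would keep the barrier down. For the energy of the whole step, the forecaster reasoned that the weak carbon-selenium bond and the H8-C8 bond would be traded for a pi bond between C6 and C8 and a strong H8-O1 bond. It thought the selenium-oxygen double bond would relax to a single bond. Counting these changes, the step should run downhill in electronic energy.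

So how high is the saddle point? Energies are given in electronic energy at ωB97M-V/def2-TZVP//B3LYP-D3(BJ)/def2-SVP in the gas phase and a barrier is counted from the reactant at its lowest located minimum, unless something else is named. The calculation gives the step a 28.9 kcal/mol barrier at ωB97M-V/def2-TZVP//B3LYP-D3(BJ)/def2-SVP in the gas phase, in electronic energy, above the reactant at its lowest located minimum. The blind forecast of 20.0 kcal/mol for the barrier in electronic energy above the reactant at its lowest located minimum at ωB97M-V/def2-TZVP//B3LYP-D3(BJ)/def2-SVP in the gas phase was 8.9 kcal/mol too low.

What happens to that figure as the kind of energy changes? With zero-point energy included, the step has a 24.9 kcal/mol barrier at ωB97M-V/def2-TZVP//B3LYP-D3(BJ)/def2-SVP in the gas phase, in electronic energy with zero-point energy, above the reactant at its lowest located minimum. Enthalpy gives a 25.0 kcal/mol barrier at ωB97M-V/def2-TZVP//B3LYP-D3(BJ)/def2-SVP in the gas phase, in enthalpy, above the reactant at its lowest located minimum.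

The quantity that comes next is the height that enters the rate of a step, the difference between the saddle point and the reactant.

The harmonic treatment gives a 24.4 kcal/mol barrier at ωB97M-V/def2-TZVP//B3LYP-D3(BJ)/def2-SVP in the gas phase, in free energy (harmonic, 1 atm), above the reactant at its lowest located minimum. Its molar standard state gives a 24.4 kcal/mol barrier at ωB97M-V/def2-TZVP//B3LYP-D3(BJ)/def2-SVP in the gas phase, in free energy (harmonic, 1 M), above the reactant at its lowest located minimum. Treating the low modes separately gives a 24.6 kcal/mol barrier at ωB97M-V/def2-TZVP//B3LYP-D3(BJ)/def2-SVP in the gas phase, in free energy (low modes after Grimme, 1 atm), above the reactant at its lowest located minimum. With the molar standard state, that treatment gives a 24.6 kcal/mol barrier at ωB97M-V/def2-TZVP//B3LYP-D3(BJ)/def2-SVP in the gas phase, in free energy (low modes after Grimme, 1 M), above the reactant at its lowest located minimum.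

From which point is the count made? The minimum at the reactant end of the path is a starting point of its own, and from there the step has a 28.9 kcal/mol barrier at ωB97M-V/def2-TZVP//B3LYP-D3(BJ)/def2-SVP in the gas phase, in electronic energy, above the minimum at the reactant end of the path.

Where does the step lead? The path has a 2.0 kcal/mol reaction energy at B3LYP-D3(BJ)/def2-SVP in the gas phase, in electronic energy, between the minima at the two ends of the path. It also has a 3.8 kcal/mol reaction energy at ωB97M-V/def2-TZVP//B3LYP-D3(BJ)/def2-SVP in the gas phase, in electronic energy, between the minima at the two ends of the path. The two sides show a 10.3 kcal/mol reaction energy at ωB97M-V/def2-TZVP//B3LYP-D3(BJ)/def2-SVP in the gas phase, in electronic energy, between the separate, relaxed molecules of the two sides. The blind forecast of -8.0 kcal/mol for the reaction energy in electronic energy between the separate, relaxed molecules of the two sides at ωB97M-V/def2-TZVP//B3LYP-D3(BJ)/def2-SVP in the gas phase was 18.3 kcal/mol too low.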